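Four bonds have to change in `COC(=O)C[C@@:3]1(c2ccccc2)[CH2:8][C:6](=O)[O:9]1>>COC(=O)C[C:3](c1ccccc1)=[O:9].O=[C:6]=[CH2:8]`: C8-C3 and O9-C6 must break, and C8-C6 and C3-O9 must each rise to a double bond. The step drawn here, read from left to right, is a [2+2] cycloreversion of a beta-lactone to a ketene and a carbonyl compound. What is the reactant? The reactant `COC(=O)C[C@@:3]1(c2ccccc2)[CH2:8][C:6](=O)[O:9]1` is a beta-lactone: a four-membered ring of three carbon atoms and one oxygen atom. Go round that ring with the labels: C3 is bonded to C8, C8 to C6, C6 to O9, and O9 back to C3. C6 is the carbonyl carbon of the lactone, and its double-bonded oxygen lies outside the ring, carries no label and stays on C6 through the step. C8 is a methylene carbon: beyond its two ring bonds it bears two hydrogens. O9 is the ring oxygen, held by single bonds to C3 and C6. What sits on C3? Four different things: O9, C8, a phenyl group, and a methylene carbon joined to a methyl ester group. That makes C3 the one stereocentre of the molecule. Neither the phenyl group nor the ester chain has a bond among the four that change. Where do the atoms go? C8-C3 and O9-C6 are opposite sides of the ring, so breaking both splits it into two molecules, one holding C3 and O9, the other holding C6 and C8. You need no new link between atoms that were apart. The carbonyl compound `COC(=O)C[C:3](=[O:9])c1ccccc1` has the new double bond C3-O9, and C3 now bears O9, the phenyl group and the ester chain. The ketene `[CH2:8]=[C:6]=O` has the new double bond C8-C6, so C6 bears two double bonds, one to C8 and one to its oxygen, and C8 bears its two hydrogens. Counted from the reactant at its lowest located minimum; in this class one molecule passes through the saddle point; all at B3LYP-D3(BJ)/def2-SVP, geometries and harmonic frequencies too, as an ideal gas at 298.15 K and 1 atm. A Gibbs free energy of activation adds to the electronic barrier the changes in zero-point energy, thermal enthalpy and, times minus the temperature, entropy. A correction of -2.6 kcal/mol leads from 49.1 kcal/mol in electronic energy to 46.5 kcal/mol in free energy. One molecule keeps its translation and nearly all its rotation: the entropy term alone comes to -0.1 kcal/mol. Four in five of 166 counted reactions of the class show a correction from -4.2 kcal/mol to -2.7 kcal/mol, median -3.4 kcal/mol; here it lies over that range. What to try on a further reaction of the class: take off 3.4 kcal/mol, allow a margin of 0.8 kcal/mol; at least four cases in five stayed inside that. Here: 45.7 kcal/mol with the median correction, 46.5 kcal/mol by the calculation: 0.8 kcal/mol apart, inside the margin; the margin is the longer of that range's two sides from the median, so a reaction beyond the end nearer the median can still lie inside it.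

How often such an estimate holds was counted on some computed cases of the class; for further cases it may hold less often.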